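`COc1ccc(CNC(=O)CCNC(=O)/[CH:9]=[CH:2]/c2c(C)nc(O)nc2O)cc1.C1[CH:4]=[CH:7][CH:6]=[CH:1]1`

We begin with the bonds to make, C2-C4 and C9-C1, and we write the whole reaction on the board: `COc1ccc(CNC(=O)CCNC(=O)/[CH:9]=[CH:2]/c2c(C)nc(O)nc2O)cc1.C1[CH:4]=[CH:7][CH:6]=[CH:1]1>>COc1ccc(CNC(=O)CCNC(=O)[C@H:9]2[C@H:2](c3c(C)nc(O)nc3O)[C@H:4]3C[C@@H:1]2[CH:6]=[CH:7]3)cc1`. Both new bonds join the substrate to the cyclopentadiene. Nothing on the drawing breaks outright. C9-C2 falls to a single bond, C4-C7 drops to a single bond, C6-C1 falls to a single bond, and C7-C6 becomes a double bond.

In kind, the step is a Diels-Alder reaction.

What sits on the reacting atoms? C9 carries the amide carbonyl group of the long chain. C2 carries a six-membered ring with two nitrogens, one methyl group and two hydroxyl groups. C9 and C2 each keep one hydrogen. In the cyclopentadiene, C1 and C4 are both bonded to the methylene carbon of the ring, and C6 and C7 lie between them.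

That leaves us with some questions. With such different groups on C2 and C9, do C2-C4 and C9-C1 differ in length at the transition state? What has happened to the drawn double bonds there? Which partner gives electrons? What is the barrier, and where does the step finish? Behind both energies and geometries stands a neural network potential named OrbMol v2. The potential approximates ωB97M-V/def2-TZVPD. A small network trained on similar steps at the potential's target DFT level corrected both geometries and energies.

Let us take the lengths. C2-C4 in the transition structure, 2.20 Å, and C9-C1, 2.17 Å, are about the same. Beside these we set a C2-C4 distance of 1.57 Å in the path's last minimum and a C9-C1 distance of 1.56 Å in the path's last minimum.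

Before we go on, Wiberg bond orders and charges are from GFN2-xTB. For the new bonds, the transition state has a bond order of 0.33 for C2-C4 in the transition structure and a bond order of 0.34 for C9-C1. In the same structure, we read a bond order of 1.42 for C9-C2. Around the ring of the cyclopentadiene we find a bond order of 1.45 for C4-C7, a bond order of 1.41 for C7-C6 and a bond order of 1.44 for C6-C1.

Now, who gives electrons to whom? On the charges, the cyclopentadiene has given up electron density at the transition state, and the substrate has taken up electron density at the saddle point.

We turn to the energy. For everything that comes next, barriers are counted from the separate molecules, as gas-phase electronic energy. How high is the climb? The step has a 16.8 kcal/mol barrier. And where does it finish? The step closes with an energy change of -25.2 kcal/mol between the isolated, relaxed molecules of both sides. The barrier comes from one starting conformer. The carbonyl group on the alkene lies away from the diene (exo), and the other approach is not told here.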